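I start at the reactant end of the path, with the two partners and every bond as drawn. Here is the step: `CC/[CH:3]=[N+:8](/C)[CH2-:6].C[C:7](CO)=[CH2:1]>>CC[C@@H:3]1[N:8](C)[CH2:6][C@:7](C)(CO)[CH2:1]1`.

As drawn, from left to right, this step is a 1,3-dipolar cycloaddition of an azomethine ylide to an alkene.

I read the first partner, `[CH2-:6]/[N+:8](C)=[CH:3]\CC`, atom by atom. C3 carries an ethyl group and one hydrogen. C3 is double-bonded to N8. N8 carries a methyl group and a formal positive charge. C6 is a methylene end on N8, and it carries the formal negative charge. N8 stands between C3 and C6, so these three atoms make up the dipole.

Now the second partner, `[CH2:1]=[C:7](C)CO`. C7 carries a methyl group and a hydroxymethyl group. C1 is a methylene end, double-bonded to C7. These two atoms make up the alkene.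

Next I read the drawn product, `CC[C@H:3]1[CH2:1][C@@:7](C)(CO)[CH2:6][N:8]1C`. C3-C1 forms. C6-C7 forms. Two new bonds, then, and a ring of five atoms closes: C3, N8, C6, C7, C1. C3-N8 drops to a single bond. C1-C7 drops to a single bond. N8 is neutral in the drawn product. C3 keeps its ethyl group, C7 keeps its methyl and hydroxymethyl groups, and N8 keeps its methyl group. That is all I can read from the drawing. The rest has to come from the calculation.

The setting, unless another is named: electronic energy, B3LYP-D3(BJ)/def2-SVP, the gas phase, with a barrier measured from the complex of the two partners. The bond orders are of Wiberg's kind, in the IAO basis.

I begin with the gap between C3 and C1 and the gap between C6 and C7. At 2% of the stretch of the path in which the bonds change, the electronic energy at B3LYP-D3(BJ)/def2-SVP in the gas phase is 1.8 kcal/mol above the complex of the two partners, with C3-C1 at 2.84 Å (bond order 0.07), C6-C7 at 2.88 Å (0.07).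

Where does the transition state lie? The transition state lies at 36% of the stretch of the path in which the bonds change.

How high is the climb? The calculation gives a barrier that comes to 4.4 kcal/mol in electronic energy above the complex of the two partners at B3LYP-D3(BJ)/def2-SVP in the gas phase. Beside it stands a barrier that comes to 6.8 kcal/mol in electronic energy above the complex of the two partners at ωB97M-V/def2-TZVP//B3LYP-D3(BJ)/def2-SVP in the gas phase.

How far have the forming bonds come at that saddle point? At the transition state the two forming bonds stand, on average, at 24% of their change in bond order; under 40% counts as early and over 60% as late, so it is early; the per cent of the stretch measures something else, the place on the way. The optimised transition state is endo, with the methyl group on C7 as the reference group. Along the path the bonds change in one stage.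

I move on along the path and look again at C3, C1, C6 and C7. At 74% of the stretch of the path in which the bonds change, the electronic energy at B3LYP-D3(BJ)/def2-SVP in the gas phase is 14.8 kcal/mol below the complex of the two partners, with C3-C1 at 2.07 Å (bond order 0.73), C6-C7 at 1.95 Å (0.74).

The point at 74% of that stretch is not the path's end: its energy stands 42.2 kcal/mol above the minimum at the product end of the path. The step as a whole comes out with a -57.0 kcal/mol reaction energy in electronic energy between the minima at the two ends of the path at B3LYP-D3(BJ)/def2-SVP in the gas phase.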